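Look at what sits around the reacting atoms in `C[C:5](C)=[S+:2][O-:6].C[C:7]#[C:8]C1CCC1>>C[C:5]1(C)[S:2][O:6][C:8](C2CCC2)=[C:7]1C`: C5 carries two methyl groups, C7 carries one methyl group, and C8 carries a cyclobutyl group. The step drawn here, read from left to right, is a 1,3-dipolar cycloaddition of a sulfine (a thiocarbonyl oxide) to an alkyne. What are you looking at on the left? One partner has C5 double-bonded to S2, with a positive formal charge on S2 and a negative one on O6, which is attached to S2. The other partner is an internal alkyne, with a triple bond between C7 and C8 and no hydrogen on either carbon. And on the right? You find one neutral molecule, a five-membered ring that runs C5, S2, O6, C8, C7 and back to C5. Which bonds are new? C5-C7 forms, joining the carbon of the sulfine to the methyl-bearing alkyne carbon, and O6-C8 forms, joining the oxygen to the cyclobutyl-bearing carbon. Which bonds are gone? None breaks outright. C5-S2 drops to a single bond, C7-C8 drops to a double bond, and the two formal charges are gone. Both levels are run on one set of geometries, from B3LYP-D3(BJ)/def2-SVP; by reaction energy is meant the difference between the separate, relaxed molecules of the two sides; all energies are electronic energies in the gas phase. This step's reaction energy reads -47.6 kcal/mol at B3LYP/def2-SVP and -57.1 kcal/mol at B3LYP-D3(BJ)/def2-SVP: the reaction energy shifts by -9.5 kcal/mol. In this class, with 679 steps counted, the median shift is -8.7 kcal/mol, with eight of ten between -10.6 kcal/mol and -6.5 kcal/mol; among those counted, this step lies inside that span. On a further step of the class, its reaction energy at B3LYP/def2-SVP less 8.7 kcal/mol stands for the one at B3LYP-D3(BJ)/def2-SVP, allowing 2.2 kcal/mol, as far as that span reaches from the median; the margin tells how well the one level can stand in for the other in this class, not how accurate either is. On this step: -47.6 kcal/mol less 8.7 kcal/mol gives -56.3 kcal/mol, where B3LYP-D3(BJ)/def2-SVP gives -57.1 kcal/mol, 0.8 kcal/mol away, inside the margin. A basis as small as def2-SVP describes oxidised sulfur poorly. This step's reaction energy is better taken from ωB97M-V/def2-TZVP, which on the same geometries gives -46.7 kcal/mol.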